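Two new bonds are demanded by `O=[C:6]=[C:1](Cl)Cl.CC(C)(c1ccoc1)[C:9]#[CH:4]>>CC(C)(c1ccoc1)[C:9]1=[CH:4][C:6](=O)[C:1]1(Cl)Cl`: C1-C9 and C6-C4. Neither exists in the starting molecules, where C1 and C6 are the two carbons of the ketene `O=[C:6]=[C:1](Cl)Cl`, and C4 and C9 are the two carbons of the terminal triple bond of `[CH:4]#[C:9]C(C)(C)c1ccoc1`. No bond is drawn as breaking outright. C1-C6 drops to a single bond, and C4-C9 drops from a triple to a double bond. C1 carries both chlorines and C6 carries the oxygen. C4 carries the one alkyne hydrogen, and C9 carries the quaternary carbon with its two methyl groups and its furan ring. The product contains a four-membered ring.

As drawn, from left to right, this step is a [2+2] cycloaddition of a ketene with an alkyne to a cyclobutenone.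

Three questions are open. How high does the saddle point lie on the way from the separated molecules to this ring? Does that height remain one number when the same structures are taken to other levels of theory? And what becomes of it when the molecules are placed in a continuum?

The first question needs its terms stated. The setting, unless another is named: electronic energy, ωB97M-V/def2-TZVP//B3LYP-D3(BJ)/def2-SVP, the gas phase, with a barrier measured from the separated molecules. The step has a barrier that comes to 13.8 kcal/mol in electronic energy above the separated molecules at ωB97M-V/def2-TZVP//B3LYP-D3(BJ)/def2-SVP in the gas phase.

The second question keeps the structures and varies the method alone. On the geometries optimised at B3LYP-D3(BJ)/def2-SVP, the saddle point's and those of the minima on both sides, the barrier in electronic energy above the separated molecules in the gas phase comes to 6.3 kcal/mol at B3LYP-D3(BJ)/def2-SVP, 11.6 kcal/mol at M06-2X/6-311+G(d,p), 10.4 kcal/mol at M06-2X/6-31G(d), 7.1 kcal/mol at PBE0-D3(BJ)/def2-TZVP and 13.8 kcal/mol at ωB97M-V/def2-TZVP. These five values all belong to one saddle point. Each of the other values can be set against the level that supplied the geometries. Take the larger basis set first: going from B3LYP-D3(BJ)/def2-SVP to M06-2X/6-311+G(d,p)//B3LYP-D3(BJ)/def2-SVP, in electronic energy in the gas phase, raises the barrier, counted from the separated molecules, by 5.3 kcal/mol. The companion comparison uses the same functional again: going from B3LYP-D3(BJ)/def2-SVP to M06-2X/6-31G(d)//B3LYP-D3(BJ)/def2-SVP, in electronic energy in the gas phase, raises the barrier, counted from the separated molecules, by 4.1 kcal/mol. One further pair remains: going from B3LYP-D3(BJ)/def2-SVP to PBE0-D3(BJ)/def2-TZVP//B3LYP-D3(BJ)/def2-SVP, in electronic energy in the gas phase, moves the barrier, counted from the separated molecules, by 0.8 kcal/mol: the two values count as about the same. Which of these values comes closest to the real barrier remains open here.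

The third question has four answers, from two continuum models applied to each of two solvents. One solvent comes first, under both models. The barrier, counted from the separated molecules, falls by 1.6 kcal/mol on the way from the gas phase into a conductor-like polarizable continuum model of toluene, at B3LYP-D3(BJ)/def2-SVP, in electronic energy. The barrier, counted from the separated molecules, falls by 2.3 kcal/mol on the way from the gas phase into the SMD (solvation model based on density) continuum model of toluene, at B3LYP-D3(BJ)/def2-SVP, in electronic energy. The other solvent comes next, under the same two models. The barrier, counted from the separated molecules, falls by 3.1 kcal/mol on the way from the gas phase into a conductor-like polarizable continuum model of acetonitrile, at B3LYP-D3(BJ)/def2-SVP, in electronic energy. The barrier, counted from the separated molecules, falls by 4.2 kcal/mol on the way from the gas phase into the SMD (solvation model based on density) continuum model of acetonitrile, at B3LYP-D3(BJ)/def2-SVP, in electronic energy.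

What remains is the other end of the path, the cyclobutenone itself. The step shows a reaction energy of -51.2 kcal/mol in electronic energy between the minima at the two ends of the path at ωB97M-V/def2-TZVP//B3LYP-D3(BJ)/def2-SVP in the gas phase. The step also shows a reaction energy of -52.1 kcal/mol in electronic energy between the minima at the two ends of the path at B3LYP-D3(BJ)/def2-SVP in the gas phase.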